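`CC(=O)O/[CH:9]=[CH:8]/[CH:4]=[CH:1]/C.FC[CH:2]=[O:3]`

What sits on the reacting atoms? C9 carries the acetoxy group. C1 carries a methyl group. C8 and C4 lie between them, each with one hydrogen. C2 is an aldehyde carbon bearing a fluoromethyl group, and O3 is its oxygen.

I write the step down: `CC(=O)O/[CH:9]=[CH:8]/[CH:4]=[CH:1]/C.FC[CH:2]=[O:3]>>CC(=O)O[C@@H:9]1[CH:8]=[CH:4][C@H:1](C)[C@@H:2](CF)[O:3]1`.

The step drawn here, read from left to right, is a hetero-Diels-Alder reaction of a diene with a heterodienophile.

Two bonds form: C1-C2 and C9-O3. That closes a six-membered ring in the product. C4-C8 rises to a double bond. C1-C4 and C8-C9 each drop to a single bond, and C2-O3 drops to a single bond too.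

Now, how hard is this? The forecaster reasoned that the oxygen on C9 would raise the diene's highest occupied orbital. It reasoned that the fluoromethyl group would lower the carbonyl's empty orbital. The forecaster judged that a carbonyl partner would still be a poor one without a Lewis acid. For the energy of the whole step, the forecaster argued that the strong carbonyl pi bond would make the reaction less exothermic than an all-carbon one. It expected a downhill reaction all the same.

I need a convention before I commit to any number. Unless the sentence names something else, read every energy as electronic energy at ωB97M-V/def2-TZVP on geometries from B3LYP-D3(BJ)/def2-SVP in the gas phase and every barrier as measured from the separated molecules. The path computed for this step runs through the exo saddle point, though the endo one is lower in energy.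

I start from the bare saddle point. The calculation finds a barrier that comes to 20.7 kcal/mol above the separated molecules, in electronic energy at ωB97M-V/def2-TZVP//B3LYP-D3(BJ)/def2-SVP in the gas phase. On the height of this climb, the blind forecast of 18.0 kcal/mol for the barrier in electronic energy above the separated molecules at ωB97M-V/def2-TZVP//B3LYP-D3(BJ)/def2-SVP in the gas phase was 2.7 kcal/mol too low.

I move on one kind of energy at a time. Next comes a barrier that comes to 23.3 kcal/mol above the separated molecules, in electronic energy with zero-point energy at ωB97M-V/def2-TZVP//B3LYP-D3(BJ)/def2-SVP in the gas phase. Then I take a barrier that comes to 22.1 kcal/mol above the separated molecules, in enthalpy at ωB97M-V/def2-TZVP//B3LYP-D3(BJ)/def2-SVP in the gas phase. For free energy I write down a barrier that comes to 37.4 kcal/mol above the separated molecules, in free energy (harmonic, 1 atm) at ωB97M-V/def2-TZVP//B3LYP-D3(BJ)/def2-SVP in the gas phase.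

Now the soft vibrations. The treatment of low modes after Grimme places each vibration's entropy between that of a harmonic oscillator and that of a free rotor, the softer the vibration the closer to the rotor, while zero-point energy and enthalpy stay harmonic. That treatment gives a barrier that comes to 37.6 kcal/mol above the separated molecules, in free energy (low modes after Grimme, 1 atm) at ωB97M-V/def2-TZVP//B3LYP-D3(BJ)/def2-SVP in the gas phase.

One choice remains, the standard state. Changing it brings a barrier that comes to 35.7 kcal/mol above the separated molecules, in free energy (low modes after Grimme, 1 M) at ωB97M-V/def2-TZVP//B3LYP-D3(BJ)/def2-SVP in the gas phase. For harmonic modes I note a barrier that comes to 35.5 kcal/mol above the separated molecules, in free energy (harmonic, 1 M) at ωB97M-V/def2-TZVP//B3LYP-D3(BJ)/def2-SVP in the gas phase.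

Where does the step lead?

The path ends with a reaction energy that comes to -22.3 kcal/mol between the minima at the two ends of the path, in electronic energy at ωB97M-V/def2-TZVP//B3LYP-D3(BJ)/def2-SVP in the gas phase.

The geometry method has a reaction energy that comes to -17.3 kcal/mol between the minima at the two ends of the path, in electronic energy at B3LYP-D3(BJ)/def2-SVP in the gas phase.

I also note a reaction energy that comes to -33.1 kcal/mol between the separate, relaxed molecules of the two sides, in electronic energy at ωB97M-V/def2-TZVP//B3LYP-D3(BJ)/def2-SVP in the gas phase.

The blind forecast of -16.0 kcal/mol for the reaction energy in electronic energy between the separate, relaxed molecules of the two sides at ωB97M-V/def2-TZVP//B3LYP-D3(BJ)/def2-SVP in the gas phase was 17.1 kcal/mol too high.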